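`N#CC/[CH:9]=[S+:1]/[O-:2].C[C:7]#[C:3]c1ccoc1>>C[C:7]1=[C:3](c2ccoc2)[C@@H:9](CC#N)[S:1][O:2]1`

`C/[CH:9]=[S+:1]/[O-:2].C[C:7]#[C:3]c1ccoc1>>C[C@@H:9]1[S:1][O:2][C:7](C)=[C:3]1c1ccoc1`

Read from left to right, both reactions drawn here are of one class: each is a 1,3-dipolar cycloaddition of a sulfine (a thiocarbonyl oxide) to an alkyne.

What stays the same in the cyanomethyl member and the methyl member is the alkyne partner: C7 and C3 are joined by a triple bond, with a methyl group on C7 and a furan ring on C3. The working core of the sulfine is shared as well. C9 carries one hydrogen and is double-bonded to S1; S1 carries a positive formal charge and is bonded to O2, which carries a negative one. Two bonds form, C9-C3 and O2-C7. No bond is drawn as breaking outright, but C9-S1 drops to a single bond and C3-C7 drops to a double bond. The one group that is changed sits on C9: a methylene carrying a cyano group in the cyanomethyl member, a plain methyl group in the methyl member. That places it directly on an atom that gains a bond. Each product is a neutral five-membered ring running S1, O2, C7, C3, C9. The methyl group on C7 and the furan ring on C3 remain in place on the ring's carbon-carbon double bond, and C9 is a saturated carbon bearing hydrogen and the changed group.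

Each structure is optimised at B3LYP-D3(BJ)/def2-SVP, and the harmonic frequencies are computed on it at the same level; the barriers are told at B3LYP-D3(BJ)/def2-SVP, in the gas phase, all of them; the zero of both barriers is the separated molecules; gaps of 1.0 kcal/mol or less are left uncalled; 298.15 K and 1 atm, ideal gas, are the conditions of the free energies; the free energy, unlike the electronic energy, counts that two separate molecules give up free motion to reach one saddle point.

For the cyanomethyl member the barrier in electronic energy is 9.5 kcal/mol, for the methyl member it is 11.5 kcal/mol: the cyanomethyl member has the lower one, by 2.0 kcal/mol.

In free energy one finds a barrier of 24.1 kcal/mol for the cyanomethyl member and of 25.9 kcal/mol for the methyl member: the two lie 1.8 kcal/mol apart, and the cyanomethyl member has the lower barrier.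

Between electronic energy and free energy the two barriers move by +14.6 kcal/mol (the cyanomethyl member) and +14.4 kcal/mol (the methyl member); taken as the methyl member's barrier less the cyanomethyl member's, the gap is +2.0 kcal/mol in electronic energy and +1.8 kcal/mol in free energy, a move of 0.2 kcal/mol.

Among 562 counted pairs that 457 reactions of the class form, the sizes of the moves have these medians: 13.5 kcal/mol for a barrier, 0.4 kcal/mol for a gap; for eight of ten gaps the move is 0.7 kcal/mol or less; among the 276 pairs with a called gap in electronic energy the order is the same in free energy for 221, the other way round for none and too close to call for 55; the count holds this pair too.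

Turning to a further pair of the class, the gap in free energy is estimated as the gap in electronic energy, plus or minus 0.7 kcal/mol in eight cases of ten; a single barrier is another matter: its median move, 13.5 kcal/mol, is at least twice the gap's, 0.4 kcal/mol; the 0.7 kcal/mol comes from the spread of the gaps' moves and holds nothing of the error of the harmonic treatment.

Worked on this pair: a move of 0.2 kcal/mol, within the 0.7 kcal/mol that eight of ten keep; the pair's order holds: the cyanomethyl member has the lower barrier in electronic energy and in free energy.

How often such an estimate holds was counted on some computed cases of the class; for further cases it may hold less often.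

A basis as small as def2-SVP describes oxidised sulfur poorly. On the same geometries the more reliable ωB97M-V/def2-TZVP gives electronic barriers of 19.5 kcal/mol for the cyanomethyl member and 21.4 kcal/mol for the methyl member.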